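`CC(C)O[C:5](=[O:2])[CH:10]=[C:7]=[O:3].FC(F)(F)[C:9]#[CH:4]`

As drawn, an isopropoxy group sits on C5, next to the reacting oxygen O2, and a trifluoromethyl group sits on the reacting alkyne carbon C9, in the reaction `CC(C)O[C:5](=[O:2])[CH:10]=[C:7]=[O:3].FC(F)(F)[C:9]#[CH:4]>>CC(C)O[c:5]1[o:2][cH:4][c:9](C(F)(F)F)[c:7](=[O:3])[cH:10]1`. As drawn, from left to right, this step is a [4+2] cycloaddition of an alpha-oxoketene with an alkyne to a 4H-pyran-4-one. The left side holds two molecules. The first, `CC(C)O[C:5](=[O:2])[CH:10]=[C:7]=[O:3]`, is an isopropyl ester whose carbonyl carbon C5 is double-bonded to O2 and single-bonded to C10. C10 bears one hydrogen and is double-bonded to C7, the central carbon of the ketene unit, and C7 ends in the ketene oxygen O3. The second, `[CH:4]#[C:9]C(F)(F)F`, is a terminal alkyne in which C4 bears one hydrogen and is triple-bonded to C9. The right side holds one molecule, `CC(C)O[c:5]1[cH:10][c:7](=[O:3])[c:9](C(F)(F)F)[cH:4][o:2]1`, a six-membered ring with one ring oxygen and one ring carbonyl group. Two bonds form. O2-C4 forms between the ester's carbonyl oxygen and the hydrogen-bearing end of the alkyne, and that oxygen becomes the ring oxygen. C7-C9 forms between the central ketene carbon and the alkyne carbon with the trifluoromethyl group, and C7 becomes the ring carbonyl carbon, with O3 on it. O2-C5 drops to a single bond, and C10-C7 drops to a single bond. C5-C10 rises to a double bond. C4-C9, a triple bond on the left, drops to a double bond. Both reaction energies are differences between the separate, relaxed molecules of the two sides, product side less reactant side; geometries, harmonic frequencies and energies are all computed at B3LYP-D3(BJ)/def2-SVP in the gas phase; the class is one in which two molecules become one. This step has an electronic reaction energy of -53.8 kcal/mol; with zero-point energy it stands at -48.7 kcal/mol: a correction of +5.1 kcal/mol. Joining two molecules into one turns part of their free motion into vibrations; each vibration holds zero-point energy even at absolute zero, and the product side carries more of that energy. Class aside, over 22,029 computed steps in which two molecules become one, none larger than 28 non-hydrogen atoms, +4.5 kcal/mol is the median correction, and from +3.4 kcal/mol to +5.6 kcal/mol lie four in five; so a step of no known class is estimated by its electronic reaction energy plus 4.5 kcal/mol, with 1.1 kcal/mol as the margin. That count is mostly of cycloadditions, though, and a whole class of any kind can lie outside its margin. In this class by itself 277 steps are counted: a median correction of +5.6 kcal/mol, with four in five from +5.1 kcal/mol to +6.2 kcal/mol; this step lies at the lower end of that range. To estimate the reaction energy with zero-point energy of a further step of this class, add 5.6 kcal/mol to its electronic reaction energy and allow 0.6 kcal/mol, that range's farthest reach from its median; the two margins come from how far the corrections scatter; the error of the level itself is in neither. The coarser rule, worked on this step, gives -49.3 kcal/mol where the calculation has -48.7 kcal/mol: 0.6 kcal/mol apart, inside the coarser rule's margin of 1.1 kcal/mol. The class's rule on this step: -53.8 kcal/mol plus 5.6 kcal/mol gives -48.2 kcal/mol, 0.5 kcal/mol from the computed -48.7 kcal/mol, inside the class's margin of 0.6 kcal/mol; of the two the class's rule lands nearer.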